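The ring of `N[C@H:5]1[CH2:1][O:2][C@H:4]1O` has four members: the ring oxygen O2 stands between the methylene carbon C1 and C4, C4 carries a hydroxyl group, and C5, bonded to both C4 and C1, carries an amino group. The step as drawn is `N[C@H:5]1[CH2:1][O:2][C@H:4]1O>>N/[CH:5]=[CH:4]\O.[O:2]=[CH2:1]`. The ring is cut across two opposite sides. C5-C1 breaks, C4-O2 breaks, C4-C5 rises to a double bond, and C1-O2 rises to a double bond. The products are `N/[CH:5]=[CH:4]\O`, which keeps C4 and C5, and `[CH2:1]=[O:2]`, which holds C1 and O2.

The forecaster reasoned that a fully synchronous cleavage of two sigma bonds in such a ring was electronically disfavoured. From the structures one would therefore expect a single transition state with the two bonds broken to very different degrees, on a path that would run in two stages. The forecaster reasoned that a hydroxyl lone pair on C4 would loosen C4-O2 and make it the weakest link in the ring. It concluded that C4-O2 would break ahead of C5-C1, which should go only once O2 could collapse to the carbonyl at C1. The forecaster pictured a central transition state with one bond nearly gone and the other barely stretched. It reasoned that the groups on both carbons should lower the barrier and that breaking a carbon-oxygen bond in a neutral molecule should still cost energy.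

For the path itself, what follows is electronic energy at B3LYP-D3(BJ)/def2-SVP in the gas phase wherever nothing else is named, with each barrier counted from the minimum at the reactant end of the path. The charges are IAO charges and the bond orders are of Wiberg's kind, in the IAO basis. The two ring bonds to watch are C5-C1 and C4-O2, and 2% into the stretch of the path in which the bonds change, the electronic energy at B3LYP-D3(BJ)/def2-SVP in the gas phase stands at 15.9 kcal/mol above the minimum at the reactant end of the path; C5-C1 is 1.52 Å long (bond order 0.99), C4-O2 is 1.67 Å long (0.83).

Where does the transition state lie? The transition state comes at 53% of the stretch of the path in which the bonds change. As to its position by bond order, the blind forecast that the transition state would be central holds: the two breaking bonds have made 53% of their change in bond order at the transition state, on average: by that measure (under 40% early, over 60% late) it is central; where it lies on the way, in per cent of the stretch, is another measure. The climb to this saddle point comes out as a barrier of 63.5 kcal/mol in electronic energy above the minimum at the reactant end of the path at ωB97M-V/def2-TZVP//B3LYP-D3(BJ)/def2-SVP in the gas phase, beside a barrier of 60.7 kcal/mol in electronic energy above the minimum at the reactant end of the path at B3LYP-D3(BJ)/def2-SVP in the gas phase. The blind forecast of 42.0 kcal/mol for the barrier in electronic energy above the minimum at the reactant end of the path at B3LYP-D3(BJ)/def2-SVP in the gas phase came out 18.7 kcal/mol too low.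

Do C4-O2 and C5-C1 change in a fixed sequence? The blind forecast that C4-O2 would change before C5-C1 along the path has the numbers leaning in its favour: they put C4-O2 ahead, though not by enough on every measure for a firm call. The forecast that the path would run in two stages does not hold: along the path the bonds change in one stage.

Returning to the same two bonds, C5-C1 and C4-O2, on the far side of the saddle point, 97% into the stretch of the path in which the bonds change, the electronic energy at B3LYP-D3(BJ)/def2-SVP in the gas phase stands at 26.2 kcal/mol above the minimum at the reactant end of the path; C5-C1 is 2.34 Å long (bond order 0.08), C4-O2 is 2.65 Å long (0.03). At 97% of that stretch the path is not yet at its end: the energy there lies 20.4 kcal/mol above the minimum at the product end of the path. The calculation gives a 5.8 kcal/mol reaction energy in electronic energy between the minima at the two ends of the path at B3LYP-D3(BJ)/def2-SVP in the gas phase.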